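`C[Si:2](C)(C)[N:6](c1ccc(F)cc1)[CH:9]=[O:5]`

Si2-O5 has to be made and Si2-N6 has to be broken in `C[Si:2](C)(C)[N:6](c1ccc(F)cc1)[CH:9]=[O:5]>>C[Si:2](C)(C)[O:5]/[CH:9]=[N:6]/c1ccc(F)cc1`. As drawn, from left to right, this step is a 1,3-shift of a silyl group from nitrogen to oxygen. Start with the reactant, `C[Si:2](C)(C)[N:6]([CH:9]=[O:5])c1ccc(F)cc1`, a formamide whose nitrogen carries no hydrogen. N6 has three neighbours: Si2 of the trimethylsilyl group, a ring carbon of the para-fluorophenyl group, and C9 of the formyl group. Si2 bears three methyl groups, and N6 is its fourth neighbour. C9 bears one hydrogen, a single bond to N6 and a double bond to O5. O5 has C9 as its sole neighbour, so it stands at the end of the chain. Read along that chain, the four reacting atoms run Si2, N6, C9, O5, and the silicon has to pass from N6 to O5, the two atoms on either side of C9. The fluorine stands on the ring carbon para to N6. The ring, its fluorine, the three methyl groups and the hydrogen on C9 stay as drawn on both sides of the arrow. The one neighbour of silicon that changes is its fourth, N6 on the left and O5 on the right. One bond forms, one breaks, and the other two bonds between these atoms change their order in the same step: N6-C9 rises to a double bond and C9-O5 drops to a single bond. That gives the product, `C[Si:2](C)(C)[O:5]/[CH:9]=[N:6]/c1ccc(F)cc1`, whose new bonds are the one from O5 to silicon and the double bond from C9 to N6: O5 now bears silicon and C9, and N6 bears C9 and the aryl ring. Geometries from B3LYP-D3(BJ)/def2-SVP; on them electronic energies in the gas phase, barriers from the reactant at its lowest located minimum. This step's barrier is 19.0 kcal/mol at B3LYP/def2-SVP and 20.3 kcal/mol at B3LYP-D3(BJ)/def2-SVP: it moves by +1.3 kcal/mol. The class's own record, 77 steps computed alike: a median move of +1.0 kcal/mol, eight of ten from +0.5 kcal/mol to +1.5 kcal/mol: this step lies inside that span. In eight of ten or more of these steps the class's median, added to the barrier at B3LYP/def2-SVP, gave the barrier at B3LYP-D3(BJ)/def2-SVP to within 0.5 kcal/mol: on a next step of the class computed alike allow for that much. On this step itself 19.0 kcal/mol with the median added gives 20.0 kcal/mol, 0.3 kcal/mol from the 20.3 kcal/mol at B3LYP-D3(BJ)/def2-SVP: within that allowance.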